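Reading `C/[N:8]=[N+:5](\C)[N-:7]C(=O)C(F)(F)F.[CH2:9]=[CH2:1]>>C[N:8]1[N:5](C)[N:7](C(=O)C(F)(F)F)[CH2:1][CH2:9]1` from left to right, two bonds have to be made, N8-C9 and N7-C1, and none has to be broken outright.

As drawn, from left to right, this step is a 1,3-dipolar cycloaddition of an azimine to an alkene.

The azimine is an open chain of three nitrogens, running N8, N5, N7. N8 carries a methyl group and is joined to N5 by a double bond. N5, the middle atom, carries another methyl group and the formal positive charge. N7, at the other end of the chain, carries the formal negative charge and a trifluoroacetyl group, bound through its carbonyl carbon. The alkene is ethylene: two methylene ends, C9 and C1, joined by a double bond, with no substituent on either carbon. N8-N5 drops to a single bond, and C9-C1 drops to a single bond. What is new in the product is a neutral, saturated ring of five atoms, three nitrogens in a row closed by two carbons, with no formal charge left on N5 or N7. N8 and N7 now each bear a ring carbon, and C9 and C1 are each a methylene group bound to one nitrogen and to each other.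

B3LYP-D3(BJ)/def2-SVP for energies, geometries and harmonic frequencies alike, ideal gases at 298.15 K and 1 atm each; in this class two molecules meet at the saddle point, and barriers count from the separated molecules. To reach a free energy of activation the electronic barrier is corrected for zero-point energy, for thermal enthalpy and, through minus the temperature times its change, for entropy. In free energy the barrier of this step reads 18.5 kcal/mol, in electronic energy 4.4 kcal/mol: they differ by the correction, +14.1 kcal/mol. Two molecules become one unit at the saddle point, so free motion turns into vibration: the entropy term alone comes to +13.2 kcal/mol. Over 198 counted steps of the class: a median correction of +15.4 kcal/mol, +14.1 kcal/mol to +16.4 kcal/mol for four in five; this step's correction lies at the lower end of that range. An estimate for a further step of the class: its electronic barrier and 15.4 kcal/mol on top, give or take 1.3 kcal/mol; at least four counted steps in five bear that out. This step's own sum, 19.8 kcal/mol, misses the computed 18.5 kcal/mol by 1.3 kcal/mol: inside the margin.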